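To see which bonds have to be made and broken, read the labels in the reaction as drawn: `c1(C(=O)NCCN(C)C)nc(cn1C)NC(=O)c1nc([c:6]n1C)N(C[CH:5]=[CH2:8])C=O>>c1(C(=O)Nc2nc(n(c2)C)C(=O)NCCN(C)C)n(C)[c:6]2[C@@H:5]([CH2:8])CN(c2n1)C=O`. One bond forms, C5-C6, and no bond breaks. C8-C5 becomes a single bond. This is a five-membered ring closure by an aryl radical on an allyl group.

What sits on the reacting atoms? C6 is the ring carbon that carries the unpaired electron in the reactant. It is bonded to the ring nitrogen bearing a methyl group and to the ring carbon bearing the side-chain nitrogen. That side-chain nitrogen carries a formyl group and the allyl group. C5 is the inner carbon of the allyl double bond, joined to the methylene group next to that nitrogen, and C8 is the terminal carbon. Now look at the product: the unpaired electron stands on C8, outside the new ring.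

So what do you ask next? How far apart are C5 and C6 in the transition state, and how long is the double bond there? Begin with the double bond: you have a C8-C5 separation of 1.33 Å at the reactant end. The two bonds then show C5-C6 measuring 2.23 Å at the transition state, with C8-C5 of length 1.35 Å at the saddle. Then come C5-C6 measuring 1.50 Å in the path's last minimum and C8-C5 measuring 1.49 Å at the path's end.

Now the energies: numbers mean gas-phase electronic energy, measured from the minimum at the start of the path. A neural network potential named OrbMol v2 provided structures and energies. How high is the climb? The computation yields a 3.8 kcal/mol barrier. And where does the product stand? For this step you have a reaction energy of -29.6 kcal/mol, from start to end of the path. The path started from one initial conformer. The potential mimics ωB97M-V/def2-TZVPD.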